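Start at the reactant end, with both molecules still whole. The diazo compound `CC[CH:4]=[N+:5]=[N-:7]` carries an ethyl group on C4; C4 is drawn with a double bond to N5, and N5 with a double bond to the terminal N7, with a formal plus on N5 and a formal minus on N7. The enamine `CN(C)[CH:1]=[CH2:9]` has a dimethylamino group on C1 and an unsubstituted methylene end, C9. The product `CC[C@H:4]1[N:5]=[N:7][C@@H:1](N(C)C)[CH2:9]1` is a ring of five atoms, made of C4, N5, N7, C1 and C9.

Reading one drawing against the other gives the bookkeeping. C4-C9 forms, joining the carbon of the diazo compound to the methylene end. N7-C1 forms, joining the terminal nitrogen to the carbon that bears the amino group. C4-N5 drops to a single bond, and C9-C1 drops to a single bond as well. In the product the ethyl group on C4 and the dimethylamino group on C1 stand on the two carbons next to the nitrogen-nitrogen double bond, with C9 between them.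

That leaves the questions a drawing cannot answer. How high is the climb? Where on the way from reactants to ring does the top lie? How far apart are the atoms of the two new bonds near that top, and where do they stand at the end?

Two conventions come in here. For the energies, barriers are counted from the complex of the two partners; unless something else is named they are given in electronic energy, in the gas phase, at B3LYP-D3(BJ)/def2-SVP. For the bonds, bond orders are Wiberg bond orders in the IAO basis.

Now walk along the path and watch two distances: the gap from C4 to C9 and the gap from N7 to C1. On the way up, at 24% of the stretch of the path in which the bonds change the electronic energy at B3LYP-D3(BJ)/def2-SVP in the gas phase is 16.2 kcal/mol above the complex of the two partners, with C4-C9 at 2.30 Å (bond order 0.24), N7-C1 at 2.54 Å (0.16).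

The next thing to locate is the top of the hill itself. In the calculation the transition state comes at 33% of the stretch of the path in which the bonds change, and there the reacting atoms form a ring of five. Judged by how far the bond changes have come, the transition state is early. The optimised saddle point corresponds to a barrier in electronic energy above the complex of the two partners at B3LYP-D3(BJ)/def2-SVP in the gas phase that comes to 17.5 kcal/mol. A single-point energy on the same geometry yields a barrier in electronic energy above the complex of the two partners at ωB97M-V/def2-TZVP//B3LYP-D3(BJ)/def2-SVP in the gas phase that comes to 20.8 kcal/mol.

Is there a resting place anywhere between the top and the ring? On this, the path runs in one stage.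

When does each new bond reach its midpoint? For the carbon-carbon bond, C4-C9 is half changed at 39% of the stretch of the path in which the bonds change. For the nitrogen-carbon bond, N7-C1 is half changed at 53% of that stretch.

What remains is the product end, where the same two distances and the energy are worth one more look: at 100% of the stretch of the path in which the bonds change the electronic energy at B3LYP-D3(BJ)/def2-SVP in the gas phase is 20.9 kcal/mol below the complex of the two partners, with C4-C9 at 1.56 Å (bond order 0.98), N7-C1 at 1.64 Å (0.85).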